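The bonds to be made and broken stand in the reaction `C[N+:3](C)([C@H:5](CC#N)[CH3:6])[O-:7]>>N#CC[CH:5]=[CH2:6].C[N:3](C)[OH:7]`: H6-O7 forms, while H6-C6 and C5-N3 break. As drawn, from left to right, this step is a Cope elimination. The reactant `[CH3:6][C@@H:5](CC#N)[N+:3](C)(C)[O-:7]` is an amine oxide: N3 bears a formal positive charge and two methyl groups, and it is bonded to C5 and to O7, which bears a formal negative charge. C5 is a stereocentre carrying one hydrogen, the methyl carbon C6 and a cyanomethyl group. H6 is one of the three hydrogens on C6, and it passes to O7 in the same step. C6-C5 rises to a double bond in the nitrile `[CH2:6]=[CH:5]CC#N`, whose C5 is joined to the methylene carbon of the cyanomethyl group. The second product, `C[N:3](C)[OH:7]`, is a hydroxylamine in which O7 is bonded to N3 and the former H6, and neither N3 nor O7 carries a formal charge there. Barriers are heights above the reactant at its lowest located minimum; barriers are told in electronic energy, at B3LYP-D3(BJ)/def2-SVP; every structure stays as optimised in the gas phase; a solvent model changes the energy alone. This step's barrier stands at 19.2 kcal/mol in the gas phase and at 24.2 kcal/mol in a conductor-like polarizable continuum model of acetonitrile; that makes a shift of +5.0 kcal/mol. Looking at all 73 counted steps of this class, the median shift of the barrier is +4.5 kcal/mol; eight of ten lie between +2.5 kcal/mol and +5.5 kcal/mol; this step belongs to those counted and lies within that span. Should a further step of the class come up, to get the barrier in the conductor-like model of acetonitrile, add 4.5 kcal/mol to the one in the gas phase, plus or minus 2.0 kcal/mol, the farthest that the span runs from its median; the margin tells how well the one medium's barrier can stand in for the other's, nothing on the continuum model's accuracy. For the step at hand, 19.2 kcal/mol plus 4.5 kcal/mol gives 23.7 kcal/mol; computed in the conductor-like model of acetonitrile, the barrier is 24.2 kcal/mol; the gap, 0.5 kcal/mol, lies inside the margin; without the 4.5 kcal/mol of the rule the gap is 5.0 kcal/mol. With the geometries unchanged, a better level, ωB97M-V/def2-TZVP, gives this step a gas-phase barrier of 27.9 kcal/mol.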